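The question is what the two sides of the step `F[C:3]F.FC(F)[C:1]1=[CH:4]CCCC1>>FC(F)[C@:1]12CCCC[C@H:4]1[C:3]2(F)F` hold, and which bonds differ between them.

As drawn, C1 bears a difluoromethyl group and belongs to a six-membered ring, its neighbour C4 bears one hydrogen, and C3 bears two fluorine atoms. The step drawn here, read from left to right, is an addition of a singlet carbene to an alkene (cyclopropanation).

The left side holds two molecules: difluorocarbene, `F[C:3]F`, whose carbon is C3, and the cyclohexene `FC(F)[C:1]1=[CH:4]CCCC1`, whose ring double bond joins C1 and C4. The right side holds one molecule, the bicyclic compound `FC(F)[C@:1]12CCCC[C@H:4]1[C:3]2(F)F`. Two bonds are new there: C3-C1 forms, and C3-C4 forms in the same step. The bond C1-C4 drops to a single bond. No bond between the labelled atoms breaks as drawn. C3 has two bonds in the carbene and four in the product. C1, C3 and C4 make up a three-membered ring, and this ring shares the edge C1-C4 with the six-membered ring. C1 and C4 are both stereocentres in the product, and its drawing gives each a definite configuration.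

A single level serves throughout, B3LYP-D3(BJ)/def2-SVP in the gas phase, for geometries and harmonic frequencies too; each reaction energy is the difference between the separate, relaxed molecules of the two sides: what the product side has, less what the reactant side has; the class is one in which two molecules become one. This step's reaction energy is -53.7 kcal/mol in electronic energy and -49.5 kcal/mol with zero-point energy: a correction of +4.2 kcal/mol. Zero-point energy is what vibrations hold even at absolute zero; one molecule made from two has more vibrations than the two had together. Class aside, over 22,029 computed steps in which two molecules become one, none larger than 28 non-hydrogen atoms, around a median of +4.5 kcal/mol, four in five of the corrections lie from +3.4 kcal/mol to +5.6 kcal/mol; where no class is known, add 4.5 kcal/mol to the electronic reaction energy and keep a margin of 1.1 kcal/mol. That margin comes from the classes counted, most of them cycloadditions, and holds less often outside them. Counting this class alone, 134 steps give a median correction of +4.0 kcal/mol, four in five between +3.6 kcal/mol and +4.3 kcal/mol; this step's own correction lies inside that range. The finer rule puts the reaction energy with zero-point energy of a further step of the class at its electronic reaction energy plus 4.0 kcal/mol, margin 0.4 kcal/mol, that range's farthest reach from its median; both margins are on the correction between the two kinds of energy, neither on the level's own error. Here the rule by the count of molecules yields -49.2 kcal/mol and the calculation -49.5 kcal/mol: a gap of 0.3 kcal/mol, inside that rule's margin of 1.1 kcal/mol. By the class's median, -53.7 kcal/mol plus 4.0 kcal/mol, the estimate for this step is -49.7 kcal/mol: a gap of 0.2 kcal/mol to the computed -49.5 kcal/mol, inside the class's margin of 0.4 kcal/mol; of the two the class's rule lands nearer.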